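Take the structures as drawn, `CO/[CH:7]=[CH:8]/CCC/[CH:2]=[C:5](\F)[CH:3]=[CH2:9]>>CO[C@@H:7]1[CH2:9][CH:3]=[C:5](F)[C@@H:2]2CCC[C@H:8]21`. A methoxy group sits on C7, and a tether of three methylene groups links C8 to C2. C5, next to C2, bears a fluorine, and C9 is a bare methylene end beyond C3. As drawn, from left to right, this step is an intramolecular Diels-Alder reaction. Two bonds form: C9-C7 and C2-C8. Of the drawn double bonds, C5-C2 drops to a single bond, C9-C3 drops to a single bond and C7-C8 drops to a single bond, while C3-C5 rises to a double bond. The product has a six-membered ring fused to a five-membered ring at the carbons C2 and C8.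

The drawing leaves the energies open. How high is the barrier? What is the reaction energy? And how far do these two numbers differ from one level of theory to another? The saddle point and the minima on both sides were optimised at B3LYP-D3(BJ)/def2-SVP, and the ring fusion at that saddle point is trans. Every further level named below is a single point on those same structures.

Unless something else is named, an energy here is an electronic energy at B3LYP-D3(BJ)/def2-SVP in the gas phase and a barrier is counted from the reactant at its lowest located minimum. The calculation gives a 31.4 kcal/mol barrier at B3LYP-D3(BJ)/def2-SVP in the gas phase, in electronic energy, above the reactant at its lowest located minimum. Across the whole step it finds a reaction energy of -28.1 kcal/mol at B3LYP-D3(BJ)/def2-SVP in the gas phase, in electronic energy, between the reactant and the product, each at its lowest located minimum.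

A change of basis set alone comes next, with a 31.3 kcal/mol barrier at B3LYP-D3(BJ)/6-31G(d)//B3LYP-D3(BJ)/def2-SVP in the gas phase, in electronic energy, above the reactant at its lowest located minimum. The step then carries a reaction energy of -28.5 kcal/mol at B3LYP-D3(BJ)/6-31G(d)//B3LYP-D3(BJ)/def2-SVP in the gas phase, in electronic energy, between the reactant and the product, each at its lowest located minimum. Set against B3LYP-D3(BJ)/def2-SVP, B3LYP-D3(BJ)/6-31G(d)//B3LYP-D3(BJ)/def2-SVP moves the barrier, counted from the reactant at its lowest located minimum, by 0.1 kcal/mol: the two values count as about the same; both barriers are in electronic energy in the gas phase.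

Another functional follows, in two basis sets. The first of these single points yields a 33.9 kcal/mol barrier at M06-2X/6-31G(d)//B3LYP-D3(BJ)/def2-SVP in the gas phase, in electronic energy, above the reactant at its lowest located minimum. Beside it stands a reaction energy of -34.2 kcal/mol at M06-2X/6-31G(d)//B3LYP-D3(BJ)/def2-SVP in the gas phase, in electronic energy, between the reactant and the product, each at its lowest located minimum. Set against B3LYP-D3(BJ)/def2-SVP, M06-2X/6-31G(d)//B3LYP-D3(BJ)/def2-SVP raises the barrier, counted from the reactant at its lowest located minimum, by 2.5 kcal/mol; both barriers are in electronic energy in the gas phase. The second basis set brings a 34.9 kcal/mol barrier at M06-2X/6-311+G(d,p)//B3LYP-D3(BJ)/def2-SVP in the gas phase, in electronic energy, above the reactant at its lowest located minimum. For the step as a whole there is a reaction energy of -30.7 kcal/mol at M06-2X/6-311+G(d,p)//B3LYP-D3(BJ)/def2-SVP in the gas phase, in electronic energy, between the reactant and the product, each at its lowest located minimum. Set against B3LYP-D3(BJ)/def2-SVP, M06-2X/6-311+G(d,p)//B3LYP-D3(BJ)/def2-SVP raises the barrier, counted from the reactant at its lowest located minimum, by 3.5 kcal/mol; both barriers are in electronic energy in the gas phase.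

Two levels remain, each with a functional and a basis set of its own. One of them returns a 36.1 kcal/mol barrier at ωB97M-V/def2-TZVP//B3LYP-D3(BJ)/def2-SVP in the gas phase, in electronic energy, above the reactant at its lowest located minimum. Its value for the step is a reaction energy of -32.8 kcal/mol at ωB97M-V/def2-TZVP//B3LYP-D3(BJ)/def2-SVP in the gas phase, in electronic energy, between the reactant and the product, each at its lowest located minimum. Set against B3LYP-D3(BJ)/def2-SVP, ωB97M-V/def2-TZVP//B3LYP-D3(BJ)/def2-SVP raises the barrier, counted from the reactant at its lowest located minimum, by 4.7 kcal/mol; both barriers are in electronic energy in the gas phase. The other returns a 36.3 kcal/mol barrier at ωB97X-D/6-311+G(d,p)//B3LYP-D3(BJ)/def2-SVP in the gas phase, in electronic energy, above the reactant at its lowest located minimum. Across the step, it has a reaction energy of -32.7 kcal/mol at ωB97X-D/6-311+G(d,p)//B3LYP-D3(BJ)/def2-SVP in the gas phase, in electronic energy, between the reactant and the product, each at its lowest located minimum. Set against B3LYP-D3(BJ)/def2-SVP, ωB97X-D/6-311+G(d,p)//B3LYP-D3(BJ)/def2-SVP raises the barrier, counted from the reactant at its lowest located minimum, by 4.9 kcal/mol; both barriers are in electronic energy in the gas phase.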